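`C[C@@H]([CH:9]=[O:7])[C:8](=O)[NH2:3]`

I start with the bonds. Two have to be made: C9-C8 forms and O7-N3 forms. One has to go: C8-N3 breaks. The fourth change is at the aldehyde, where C9-O7 drops to a single bond.

Now the structures. My reactant is `C[C@@H]([CH:9]=[O:7])[C:8](=O)[NH2:3]`. I see one carbon that carries a methyl group, an aldehyde group and a primary amide group. C9 is the aldehyde carbon and O7 is its oxygen. C8 is the amide carbon and N3 is its nitrogen. My product is `C[C@H]1[C@@H:9]([O:7][NH2:3])[C:8]1=O`. There C9, C8 and the methyl-bearing carbon make a ring of three carbons. C8 keeps its own carbonyl oxygen. C9 now carries O7, and O7 carries the amino group.

So the amino group moves. It leaves C8 and ends on O7. C9 and C8, which both hang on the same carbon, join up, so a ring closes. I count the reacting atoms: C9, O7, N3, C8. That makes four, and at the transition state they form a ring of four atoms.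

I write down my questions. Where on the path does the transition state lie? What do the three bonds look like there? How high is the barrier? Do O7-N3 and C9-C8 change at one time or in sequence? What is left to do near the product end?

I fix my terms. For every bond order below, by bond order is meant the Wiberg bond order in the IAO basis. For the energies, the level is B3LYP-D3(BJ)/def2-SVP in the gas phase and the energies are given in electronic energy, unless something else is named; a barrier is counted from the minimum at the reactant end of the path.

I go to the top of the path. I look at the four-membered ring there, at both new contacts and at the bond from C8 to the nitrogen. The calculation gives the following for the molecule: at 58% of the stretch of the path in which the bonds change the electronic energy at B3LYP-D3(BJ)/def2-SVP in the gas phase is 129.4 kcal/mol above the minimum at the reactant end of the path, with C9-C8 at 1.97 Å (bond order 0.49), O7-N3 at 1.42 Å (0.97), C8-N3 at 1.80 Å (0.52). As to its place, the transition state comes at 58% of the stretch of the path in which the bonds change.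

Now the height. For this step the calculation gives a barrier of 129.4 kcal/mol in electronic energy above the minimum at the reactant end of the path at B3LYP-D3(BJ)/def2-SVP in the gas phase. On the same geometries a second treatment gives a barrier of 130.0 kcal/mol in electronic energy above the minimum at the reactant end of the path at ωB97M-V/def2-TZVP//B3LYP-D3(BJ)/def2-SVP in the gas phase.

Next the sequence of the two new bonds. The calculation finds that along the path O7-N3 changes before C9-C8. As for the shape of the whole course, the path runs in two stages through a single transition state, with no minimum between them.

I move on toward the product end. What I look at now is the three-carbon ring and the contact that still ties the nitrogen to C8. The amino group already has its new partner in O7, so my eye stays on the two bonds at C8. How long is each, and what is the energy there? By the calculation, at 97% of the stretch of the path in which the bonds change the electronic energy at B3LYP-D3(BJ)/def2-SVP in the gas phase is 107.4 kcal/mol above the minimum at the reactant end of the path, with C9-C8 at 1.55 Å (bond order 0.88), O7-N3 at 1.42 Å (0.99), C8-N3 at 2.16 Å (0.15).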